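In the reaction `COC(=O)[C:8](C)=[N+:4]=[N-:6].COC(=O)[C:2]#[N:7]>>COC(=O)[C@@:8]1(C)[N:4]=[N:6][N:7]=[C:2]1C(=O)OC`, the diazo carbon C8 carries a methyl group and an ester group, and the cyano carbon C2 carries an ester group of its own. As drawn, from left to right, this step is a 1,3-dipolar cycloaddition of a diazo compound to a cyano group. Two bonds form, C8-C2 and N6-N7, and they close a ring of five atoms: C8, N4, N6, N7 and C2. C8-N4 drops to a single bond, and the triple bond C2-N7 is drawn as a double bond in the product. C8 ends up as a ring carbon bearing both its methyl group and its ester group.

How high is the barrier of this step, and how far does its number move when the kind of energy or the starting point of the count changes? The level is ωB97M-V/def2-TZVP//B3LYP-D3(BJ)/def2-SVP in the gas phase, the energies are given in electronic energy and a barrier is counted from the separated molecules, unless something else is named. On that footing the step has a 16.6 kcal/mol barrier at ωB97M-V/def2-TZVP//B3LYP-D3(BJ)/def2-SVP in the gas phase, in electronic energy, above the separated molecules.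

What happens along the series of energy kinds? Zero-point energy enters next, with a 17.7 kcal/mol barrier at ωB97M-V/def2-TZVP//B3LYP-D3(BJ)/def2-SVP in the gas phase, in electronic energy with zero-point energy, above the separated molecules. The enthalpy brings a 17.0 kcal/mol barrier at ωB97M-V/def2-TZVP//B3LYP-D3(BJ)/def2-SVP in the gas phase, in enthalpy, above the separated molecules. The free energy brings a 31.3 kcal/mol barrier at ωB97M-V/def2-TZVP//B3LYP-D3(BJ)/def2-SVP in the gas phase, in free energy (harmonic, 1 atm), above the separated molecules. The treatment of the low modes after Grimme gives a 32.0 kcal/mol barrier at ωB97M-V/def2-TZVP//B3LYP-D3(BJ)/def2-SVP in the gas phase, in free energy (low modes after Grimme, 1 atm), above the separated molecules. The standard state is the reference concentration or pressure of each species to which a free energy refers, and for dissolved molecules it is a fixed concentration. The harmonic free energy on this reference comes to a 29.4 kcal/mol barrier at ωB97M-V/def2-TZVP//B3LYP-D3(BJ)/def2-SVP in the gas phase, in free energy (harmonic, 1 M), above the separated molecules. With the low modes after Grimme the figure is a 30.1 kcal/mol barrier at ωB97M-V/def2-TZVP//B3LYP-D3(BJ)/def2-SVP in the gas phase, in free energy (low modes after Grimme, 1 M), above the separated molecules.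

Where does the count begin? So far it has begun at the separated molecules. The two partners can also sit together in a complex, the minimum at the reactant end of the path, and this complex is a second zero. From it the step has a 24.1 kcal/mol barrier at ωB97M-V/def2-TZVP//B3LYP-D3(BJ)/def2-SVP in the gas phase, in electronic energy, above the complex of the two partners. The free energy from the same zero, with the low modes after Grimme, comes to a 25.8 kcal/mol barrier at ωB97M-V/def2-TZVP//B3LYP-D3(BJ)/def2-SVP in the gas phase, in free energy (low modes after Grimme, 1 M), above the complex of the two partners. Counted from the complex of the two partners the barrier in electronic energy at B3LYP-D3(BJ)/def2-SVP in the gas phase is 10.9 kcal/mol higher than counted from the separated molecules. The depth of the complex is no sharp number here: in a double-zeta basis close partners borrow each other's basis functions, and that lowers both the complex and the transition state by a few kcal/mol against the separated molecules.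

Where does the step lead? The smaller basis gives a 1.6 kcal/mol reaction energy at B3LYP-D3(BJ)/def2-SVP in the gas phase, in electronic energy, between the minima at the two ends of the path. The step ends with a -6.0 kcal/mol reaction energy at ωB97M-V/def2-TZVP//B3LYP-D3(BJ)/def2-SVP in the gas phase, in electronic energy, between the minima at the two ends of the path.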